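`[cH:2]1[cH:4][cH:7][n:6][n:3][cH:1]1.CCS[CH:8]=[CH2:11]`

C1 and C7 are the two ring carbons next to the nitrogens of `[cH:2]1[cH:4][cH:7][n:6][n:3][cH:1]1`, with C1 bonded to N3 and C7 bonded to N6. Their other ring neighbours are C2 and C4, which are bonded to each other. In `[CH2:11]=[CH:8]SCC` the ethylthio group sits on C8, and C11, at the other end of the double bond, carries only hydrogens. The whole step as drawn: `[cH:2]1[cH:4][cH:7][n:6][n:3][cH:1]1.CCS[CH:8]=[CH2:11]>>CCS[C@@H:8]1[C@@H:1]2[CH:2]=[CH:4][C@@H:7]([N:6]=[N:3]2)[CH2:11]1`. As drawn, from left to right, this step is a Diels-Alder reaction of an azine with an alkene. Two bonds form, C7-C11 and C1-C8. C11-C8 drops to a single bond. In the bicyclic product, N6-N3 and C2-C4 are both drawn as double bonds.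

How hard should this be? The forecaster reasoned that the ring would serve as an electron-poor diene and that the vinyl sulfide would be its electron-rich partner. The forecaster thought the sulfur group should speed the addition. The forecaster judged that the ring should be only moderately activated and that it must surrender its ring stabilisation. The forecaster concluded that these opposing effects would fix the height of the barrier. For the overall energy, two new sigma bonds in place of two pi bonds should release energy. The forecaster reasoned that the lost ring stabilisation should eat into that gain and leave the reaction mildly favourable.

Now the height of the barrier. Unless something else is named, an energy here is an electronic energy at ωB97M-V/def2-TZVP on geometries from B3LYP-D3(BJ)/def2-SVP in the gas phase, and a barrier is counted from the separated molecules. For the saddle point, the calculation arrives at a barrier in electronic energy above the separated molecules at ωB97M-V/def2-TZVP//B3LYP-D3(BJ)/def2-SVP in the gas phase that comes to 25.6 kcal/mol. The blind forecast of 25.0 kcal/mol for the barrier in electronic energy above the separated molecules at ωB97M-V/def2-TZVP//B3LYP-D3(BJ)/def2-SVP in the gas phase was 0.6 kcal/mol too low, which counts as a hit.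

That is only the first rung, so I'll go up the ladder of energy kinds from here. The next rung is a barrier in electronic energy with zero-point energy above the separated molecules at ωB97M-V/def2-TZVP//B3LYP-D3(BJ)/def2-SVP in the gas phase that comes to 27.2 kcal/mol. Then comes a barrier in enthalpy above the separated molecules at ωB97M-V/def2-TZVP//B3LYP-D3(BJ)/def2-SVP in the gas phase that comes to 26.4 kcal/mol. The free-energy rung brings a barrier in free energy (harmonic, 1 atm) above the separated molecules at ωB97M-V/def2-TZVP//B3LYP-D3(BJ)/def2-SVP in the gas phase that comes to 40.2 kcal/mol.

Note for later on Grimme's treatment of low modes: each vibration gets an entropy between that of a harmonic oscillator and that of a free rotor, the softer the vibration the closer to the rotor, while zero-point energy and enthalpy stay harmonic. With that treatment the saddle point has a barrier in free energy (low modes after Grimme, 1 atm) above the separated molecules at ωB97M-V/def2-TZVP//B3LYP-D3(BJ)/def2-SVP in the gas phase that comes to 40.6 kcal/mol.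

The standard state is the last thing to switch. The harmonic case then gives a barrier in free energy (harmonic, 1 M) above the separated molecules at ωB97M-V/def2-TZVP//B3LYP-D3(BJ)/def2-SVP in the gas phase that comes to 38.3 kcal/mol. The low-mode case ends at a barrier in free energy (low modes after Grimme, 1 M) above the separated molecules at ωB97M-V/def2-TZVP//B3LYP-D3(BJ)/def2-SVP in the gas phase that comes to 38.7 kcal/mol.

Where does the count start? With the other zero, the calculation finds a barrier in electronic energy above the complex of the two partners at ωB97M-V/def2-TZVP//B3LYP-D3(BJ)/def2-SVP in the gas phase that comes to 31.1 kcal/mol. The same zero carries a barrier in free energy (low modes after Grimme, 1 M) above the complex of the two partners at ωB97M-V/def2-TZVP//B3LYP-D3(BJ)/def2-SVP in the gas phase that comes to 34.0 kcal/mol.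

Last question: where does the step lead? The path ends with a reaction energy in electronic energy between the minima at the two ends of the path at ωB97M-V/def2-TZVP//B3LYP-D3(BJ)/def2-SVP in the gas phase that comes to -6.4 kcal/mol. The geometries' own footing has a reaction energy in electronic energy between the minima at the two ends of the path at B3LYP-D3(BJ)/def2-SVP in the gas phase that comes to 0.4 kcal/mol. The two sides show a reaction energy in electronic energy between the separate, relaxed molecules of the two sides at ωB97M-V/def2-TZVP//B3LYP-D3(BJ)/def2-SVP in the gas phase that comes to -11.9 kcal/mol. The blind forecast of -12.0 kcal/mol for the reaction energy in electronic energy between the separate, relaxed molecules of the two sides at ωB97M-V/def2-TZVP//B3LYP-D3(BJ)/def2-SVP in the gas phase was 0.1 kcal/mol too low, which counts as a hit.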